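Two bonds have to form in `Clc1cccc([C:1]#[N+:8][O-:7])c1.C/[CH:4]=[CH:2]\C=O>>C[C@@H:4]1[O:7][N:8]=[C:1](c2cccc(Cl)c2)[C@@H:2]1C=O`: C1-C2 and O7-C4. No bond is drawn as broken. C1-N8 is drawn triple on the left and double on the right, and C2-C4 drops to a single bond. C1 carries the chlorophenyl ring, C2 the formyl group and C4 the methyl group. The chain O7, N8, C1 bridges C4 and C2, so a ring of five atoms closes. The step drawn here, read from left to right, is a 1,3-dipolar cycloaddition of a nitrile oxide to an alkene. In the transition state the non-reacting carbonyl group on C2 is s-trans, its oxygen on the side of its bond to C2 away from the double bond C2-C4. How high is the saddle point of this step, from which zero is its height counted, and how far does the number move with the method and the medium?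

Any height needs a convention: what follows is electronic energy at ωB97M-V/def2-TZVP on geometries from B3LYP-D3(BJ)/def2-SVP in the gas phase, with each barrier counted from the separated molecules, wherever nothing else is named. For the step itself the calculation yields a barrier of 9.9 kcal/mol at ωB97M-V/def2-TZVP//B3LYP-D3(BJ)/def2-SVP in the gas phase, in electronic energy, above the separated molecules. The two partners also meet in a complex, a minimum of its own at the reactant end of the path. The same saddle point carries a barrier of 17.4 kcal/mol at ωB97M-V/def2-TZVP//B3LYP-D3(BJ)/def2-SVP in the gas phase, in electronic energy, above the complex of the two partners. A further comparison of the two zeros belongs to the level of the geometries. Counted from the complex of the two partners the barrier in electronic energy at B3LYP-D3(BJ)/def2-SVP in the gas phase is 9.1 kcal/mol higher than counted from the separated molecules. Keep basis-set superposition in mind: with a double-zeta basis, partners that sit close use each other's basis functions, so the complex and the saddle point both come out a few kcal/mol too low relative to the separated molecules.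

What happens when the geometries stay and the method of the energy evaluation changes? In the calculation, one set of structures, the saddle point and the minima on both sides as optimised at B3LYP-D3(BJ)/def2-SVP, gives a barrier in electronic energy above the separated molecules in the gas phase of 6.4 kcal/mol at B3LYP-D3(BJ)/def2-SVP, 8.7 kcal/mol at B3LYP-D3(BJ)/def2-TZVP, 12.7 kcal/mol at M06-2X/def2-TZVP, 10.7 kcal/mol at ωB97X-D/6-311+G(d,p) and 9.9 kcal/mol at ωB97M-V/def2-TZVP. Each entry can be set against the level of the geometries. With B3LYP-D3(BJ)/def2-SVP as the reference, B3LYP-D3(BJ)/def2-TZVP//B3LYP-D3(BJ)/def2-SVP gives a barrier, counted from the separated molecules, that is 2.3 kcal/mol higher, in electronic energy in the gas phase. In the same comparison, with B3LYP-D3(BJ)/def2-SVP as the reference, M06-2X/def2-TZVP//B3LYP-D3(BJ)/def2-SVP gives a barrier, counted from the separated molecules, that is 6.3 kcal/mol higher, in electronic energy in the gas phase. Likewise, with B3LYP-D3(BJ)/def2-SVP as the reference, ωB97X-D/6-311+G(d,p)//B3LYP-D3(BJ)/def2-SVP gives a barrier, counted from the separated molecules, that is 4.3 kcal/mol higher, in electronic energy in the gas phase.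

What does a continuum medium do to the count? With the first model of acetonitrile, the barrier, counted from the separated molecules, rises by 2.0 kcal/mol on the way from the gas phase into a conductor-like polarizable continuum model of acetonitrile, at B3LYP-D3(BJ)/def2-SVP, in electronic energy. With the second model of that solvent, the barrier, counted from the separated molecules, rises by 2.0 kcal/mol on the way from the gas phase into the SMD (solvation model based on density) continuum model of acetonitrile, at B3LYP-D3(BJ)/def2-SVP, in electronic energy. For the other solvent, the barrier, counted from the separated molecules, rises by 1.9 kcal/mol on the way from the gas phase into the SMD (solvation model based on density) continuum model of toluene, at B3LYP-D3(BJ)/def2-SVP, in electronic energy.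

Where does the path end? The step has a -30.8 kcal/mol reaction energy at B3LYP-D3(BJ)/def2-SVP in the gas phase, in electronic energy, between the minima at the two ends of the path. The step has a -41.2 kcal/mol reaction energy at ωB97M-V/def2-TZVP//B3LYP-D3(BJ)/def2-SVP in the gas phase, in electronic energy, between the minima at the two ends of the path.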